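The question is which bonds change in the reaction `C/[C:3](CC#N)=[S+:6]\[O-:7].C[C:5]#[C:1]Br>>C[C@@:3]1(CC#N)[S:6][O:7][C:1](Br)=[C:5]1C`, and how high the barrier of this step is.

On the left partner, C3 carries a methyl group and a cyanomethyl group and is double-bonded to S6, and S6 carries O7. S6 bears a formal positive charge and O7 a formal negative charge, so the chain C3, S6, O7 is a three-atom unit with two open ends, C3 and O7. On the right partner, a triple bond joins C5 and C1; C5 carries a methyl group and C1 carries the bromine. The product shows which end meets which: C3 is bonded to C5, the carbon with the methyl group, and O7 is bonded to C1, the carbon with the bromine. So C3-C5 forms, and O7-C1 forms in the same step. The product holds a ring of five atoms, running C3, S6, O7, C1, C5. No atom leaves: everything in the two partners stays in the one product. C3 now holds four different groups: methyl, cyanomethyl, S6 and C5. The formal charges on S6 and O7 are absent in the product. The whole change is one step with one saddle point, and there the reacting atoms form a ring of five atoms. Next comes the height of that saddle point.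

No structure was relaxed in a solvent: each number there rests on single points at the gas-phase geometries and is set against the gas phase; energies are electronic, at B3LYP-D3(BJ)/def2-SVP, the barrier counted from the complex of the two partners; 0.5 kcal/mol or less counts as about the same. For this step the calculation finds a barrier of 22.2 kcal/mol in the gas phase. With the conductor-like model, acetonitrile raises the barrier by 2.0 kcal/mol; toluene raises it by 1.0 kcal/mol. The cyano group stands on the methylene carbon next to C3, outside the ring of the product. With SMD, acetonitrile raises the barrier by 1.2 kcal/mol; toluene raises it by 0.5 kcal/mol: the second counts as about the same as in the gas phase. The bromine on C1 and the methyl group on C5 stay on their carbons throughout the step. The two continuum models part most for acetonitrile: SMD gives a barrier 0.8 kcal/mol lower than the conductor-like model. By charge is meant the IAO charge. The labelled atoms are C3, the carbon with the methyl and cyanomethyl groups, then S6, O7, and the two alkyne carbons C5 and C1; at them C3-C5 and O7-C1 form, C3-S6 drops to a single bond, C5-C1 goes from triple to double, and S6-O7 is drawn single on both sides. At the transition state the labelled atoms bear 0.42 e less charge, signs aside, than at the reactant end of the path. Take 100 steps computed alike whose labelled atoms bear over 0.10 e less charge, signs aside, at the transition state: acetonitrile in the conductor-like model lowers the barrier in 30 of them, leaves it about the same in 35 and raises it in 35; this step is among the 35 with the higher barrier; in SMD acetonitrile raises this step's barrier. Oxidised sulfur needs a larger basis than def2-SVP. With the geometries unchanged, a better level, ωB97M-V/def2-TZVP, gives this step a gas-phase barrier of 29.8 kcal/mol.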